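Start with what the drawing settles: `COC(=O)[C:6]#[N+:7][S-:8].COC(=O)[C:1]#[C:2]c1ccccc1>>COC(=O)[c:6]1[n:7][s:8][c:2](-c2ccccc2)[c:1]1C(=O)OC`. On the left, C6 carries an ester group and is triple-bonded to N7, which holds the formal positive charge; S8, bonded to N7, holds the formal negative charge. In the other partner, C1 carries a second ester group and C2 carries the phenyl ring, and these two carbons share a triple bond. As drawn, from left to right, this step is a 1,3-dipolar cycloaddition of a nitrile sulfide to an alkyne. C6-C1 forms between the two ester-bearing carbons, and S8-C2 closes the ring at the phenyl-bearing carbon. The product holds a five-membered ring.

How high is the barrier of this step? A sceptic asks something prior to that: which number deserves the name? Which kind of energy is meant, and from which zero is it counted? What follows is electronic energy at ωB97M-V/def2-TZVP on geometries from B3LYP-D3(BJ)/def2-SVP in the gas phase wherever nothing else is named, with each barrier counted from the separated molecules. On that convention the step has a 6.5 kcal/mol barrier in electronic energy above the separated molecules at ωB97M-V/def2-TZVP//B3LYP-D3(BJ)/def2-SVP in the gas phase.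

What happens to that figure once the vibrations enter? Going from electronic energy to electronic energy with zero-point energy at B3LYP-D3(BJ)/def2-SVP in the gas phase moves the barrier, counted from the separated molecules, by 0.3 kcal/mol, which counts as about the same. And what of the enthalpy? Going from electronic energy to enthalpy at B3LYP-D3(BJ)/def2-SVP in the gas phase moves the barrier, counted from the separated molecules, by 0.2 kcal/mol, which counts as about the same. Free energy is the next kind to test. Going from electronic energy to free energy (harmonic, 1 atm) at B3LYP-D3(BJ)/def2-SVP in the gas phase raises the barrier, counted from the separated molecules, by 13.1 kcal/mol. The calculation then reports a 19.7 kcal/mol barrier in free energy (harmonic, 1 atm) above the separated molecules at ωB97M-V/def2-TZVP//B3LYP-D3(BJ)/def2-SVP in the gas phase. How much depends on the treatment of the low modes? The answer for this saddle point is a 20.9 kcal/mol barrier in free energy (low modes after Grimme, 1 atm) above the separated molecules at ωB97M-V/def2-TZVP//B3LYP-D3(BJ)/def2-SVP in the gas phase.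

One convention in these free energies still needs a name. A standard state is the fixed pressure or concentration at which each species is taken to stand when its free energy is quoted. What does a change of that reference do here? The harmonic treatment now brings a 17.8 kcal/mol barrier in free energy (harmonic, 1 M) above the separated molecules at ωB97M-V/def2-TZVP//B3LYP-D3(BJ)/def2-SVP in the gas phase. The other treatment of the low modes brings a 19.0 kcal/mol barrier in free energy (low modes after Grimme, 1 M) above the separated molecules at ωB97M-V/def2-TZVP//B3LYP-D3(BJ)/def2-SVP in the gas phase.

The zero itself remains to be examined. Do the partners start apart, or from the complex that they form on approach? From that complex the step shows a 15.6 kcal/mol barrier in electronic energy above the complex of the two partners at ωB97M-V/def2-TZVP//B3LYP-D3(BJ)/def2-SVP in the gas phase. Counted from the complex of the two partners the barrier in electronic energy at B3LYP-D3(BJ)/def2-SVP in the gas phase is 12.6 kcal/mol higher than counted from the separated molecules. Keep basis-set superposition in mind: with a double-zeta basis, partners that sit close use each other's basis functions, so the complex and the saddle point both come out a few kcal/mol too low relative to the separated molecules. The same saddle point also carries a 15.8 kcal/mol barrier in free energy (low modes after Grimme, 1 M) above the complex of the two partners at ωB97M-V/def2-TZVP//B3LYP-D3(BJ)/def2-SVP in the gas phase.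

Where does the step lead? The step ends with a reaction energy in electronic energy between the minima at the two ends of the path at ωB97M-V/def2-TZVP//B3LYP-D3(BJ)/def2-SVP in the gas phase that comes to -82.7 kcal/mol. It also carries a reaction energy in electronic energy between the minima at the two ends of the path at B3LYP-D3(BJ)/def2-SVP in the gas phase that comes to -70.0 kcal/mol.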